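`CC(=O)O[C:3]1=[CH:8][CH:5]=[CH:4][CH2:1][S:2]1>>CC(=O)O[C:3](/[CH:8]=[CH:5]\[CH:4]=[CH2:1])=[S:2]`

`COC(=O)[C:3]1=[CH:8][CH:5]=[CH:4][CH2:1][S:2]1>>COC(=O)[C:3](/[CH:8]=[CH:5]\[CH:4]=[CH2:1])=[S:2]`

The two reactions drawn here belong to one class: read from left to right, each is a six-electron ring opening of a 2H-thiopyran, in which the bond from sulfur to the saturated ring carbon breaks, to an open-chain thiocarbonyl compound with a cis middle double bond.

The single change between the two structures is the group on C3: in the acetoxy member it is an acetoxy group, joined to C3 through an oxygen, and in the methoxycarbonyl member a methoxycarbonyl group, joined to C3 through its carbonyl carbon. Everything else in the two drawings is identical. Each reactant is a six-membered ring of five carbons and one sulfur. Reading round it: S2 is bonded to the methylene carbon C1, C1 to C4, C4 doubly to C5, C5 to C8, C8 doubly to C3, and C3 back to S2. In both members one bond breaks, S2-C1, and no new bond forms, so the ring opens. S2-C3 rises to a double bond, C1-C4 rises to a double bond and C5-C8 rises to a double bond. C4-C5 drops to a single bond and C8-C3 drops to a single bond. C3 is bonded to S2, so the changed group sits next to an end of the breaking bond, on a carbon that keeps all three of its neighbours. Each product is an open chain: C1 is a terminal methylene, the C5-C8 double bond is cis, and C3 is a thiocarbonyl carbon with S2 at the chain end, still bearing the group.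

The two barriers have one kind of zero: the reactant at its lowest located minimum; one set of geometries, from B3LYP-D3(BJ)/def2-SVP, serves both kinds of energy, and the harmonic frequencies come from there too; the level B3LYP-D3(BJ)/def2-SVP and the gas phase hold for every barrier here; no lower barrier is named where the two lie within 1.0 kcal/mol; a free energy here means 298.15 K and an ideal gas at 1 atm for every molecule.

In electronic energy, the acetoxy member has a barrier of 22.8 kcal/mol and the methoxycarbonyl member one of 28.5 kcal/mol; the acetoxy member's is the lower by 5.7 kcal/mol.

The barriers in free energy are 21.3 kcal/mol for the acetoxy member and 26.8 kcal/mol for the methoxycarbonyl member: the acetoxy member has the lower one, by 5.5 kcal/mol.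

With the change of the kind of energy the acetoxy member's barrier moves by -1.5 kcal/mol and the methoxycarbonyl member's by -1.7 kcal/mol; taken as the methoxycarbonyl member's barrier less the acetoxy member's, the gap is +5.7 kcal/mol in electronic energy and +5.5 kcal/mol in free energy, a move of 0.2 kcal/mol.

With 263 pairs of 242 reactions of this class counted, barriers move by 1.6 kcal/mol in the median, gaps by 0.2 kcal/mol, each taken without its sign; in eight of ten pairs the gap moves by 0.7 kcal/mol at most; counted over the 160 pairs whose gap is called in electronic energy: the same order in free energy in 150, the other order in none, too close to call in 10; this pair is among those counted.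

Where a further pair of the class comes in, the gap in free energy is estimated as the gap in electronic energy, plus or minus 0.7 kcal/mol in eight cases of ten; a barrier by itself moves by 1.6 kcal/mol in the median, at least twice as far as a gap (0.2 kcal/mol); none of these numbers says how accurate the harmonic treatment is.

With 0.2 kcal/mol, the move of this pair's gap lies within the 0.7 kcal/mol that eight of ten keep; the order of the two holds, with the acetoxy member the lower in electronic energy as in free energy.

How often such an estimate holds was counted on some computed cases of the class; for further cases it may hold less often.

B3LYP-D3(BJ)/def2-SVP puts the electronic barriers too low: on the same geometries ωB97M-V/def2-TZVP gives 29.5 kcal/mol for the acetoxy member and 35.8 kcal/mol for the methoxycarbonyl member.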